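Given this step, `[cH:5]1[c:2](OCc2c(C(C)C)onc2-c2c(Cl)cccc2Cl)cc(c(-c2cc3c(cc2)nc(C(O)=O)cc3)[cH:8]1)C.F[C:4](F)F>>c1(ccc2nc(C(O)=O)ccc2c1)C1=[CH:8][C@@H:5]([C:4](F)(F)F)[C:2](C=C1C)OCc1c(-c2c(cccc2Cl)Cl)noc1C(C)C`, what is the barrier, and how long is C5-C4 in the transition structure?

The forecaster thought of an electrophilic radical attacking an aromatic carbon. The step is an attack of a small carbon radical at a carbon of a six-membered aromatic ring.

Let us read the drawing together. In the substrate, C5 lies between C8 and C2, and C2 bears the ether oxygen. The trifluoromethyl radical brings C4. C5-C4 is the one bond that forms, and no bond breaks as drawn. In the product, C2-C5 and C5-C8 drop to single bonds, and C5 carries the trifluoromethyl group.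

Now take the forecaster's reasoning, one idea at a time. The forecaster reasoned that the new carbon-carbon sigma bond would make the step clearly exothermic. The forecaster concluded that the transition state should be early. The forecaster pictured the radical as pyramidal and strongly electrophilic. It pictured the ring as electron-rich because of the alkoxy oxygen on C2. The forecaster argued that the methyl group and the aryl substituent would add a little more donation. Attack at C5 would put spin density on C2, where the oxygen lone pair could stabilise it. The forecaster reasoned that this polar match should lower the barrier. In the gas phase, the forecaster expected a weak dispersion-bound contact between the two molecules to pull the value down as well. Against these effects, the forecaster argued that giving up the aromatic ring must be partly paid for at the saddle point. The forecaster expected C5-C4 to remain long at the transition state.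

Now for what the calculation adds. Gas-phase electronic energy is meant, measured from the isolated molecules. The source of the energies and structures is OrbMol v2, a neural network potential.

Take the energies of the two sides of the equation. The calculation returns a reaction energy of -23.1 kcal/mol, between the isolated, relaxed molecules of both sides.

Your first question comes next, and the step has a barrier of 4.7 kcal/mol. The blind guess of 3.0 kcal/mol for the barrier turned out 1.7 kcal/mol too low. A single initial conformer lies behind the barrier.

For your second question, look at the ring around C5 and then at the new bond. The ring bonds on either side of C5 appear with C2-C5 measuring 1.39 Å at the path's start and C5-C8 measuring 1.38 Å at the reactant end. Next comes C2-C5 measuring 1.41 Å at the saddle, with C5-C8 measuring 1.40 Å at the saddle point. Beyond these stand C2-C5 measuring 1.50 Å at the path's end and C5-C8 measuring 1.50 Å at the end of the path.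

The new bond shows C5-C4 at 1.53 Å at the product end. The same bond appears as C5-C4 measuring 2.23 Å at the saddle point. The forecast of 2.32 Å for C5-C4 proved 0.09 Å too long. The potential approximates ωB97M-V/def2-TZVPD. The energy of the separated reactants was raised by four tenths of a kcal/mol, to match DFT on steps of this kind.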